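The forecaster's first thought went to the reaction as drawn, `[BH3-:9][NH3+:4].FC(F)[C:1](c1ccccn1)=[O:6]>>[BH2:9][NH2:4].FC(F)[C@H:1](c1ccccn1)[OH:6]`.

As drawn, from left to right, this step is a transfer of two hydrogens from an amine borane to a carbonyl group.

Partner A is `[BH3-:9][NH3+:4]`, which bears B9, N4, H4 and H9, and partner B is `[O:6]=[C:1](c1ccccn1)C(F)F`, which bears C1 and O6.

In the drawing, B9 and N4 are bonded to each other, with a formal negative charge on B9 and a formal positive charge on N4. Each of the two atoms carries three hydrogens, and only H9 on B9 and H4 on N4 travel. C1 carries O6 by a double bond, and it also bears a difluoromethyl group and a pyridine ring joined through the ring carbon next to the ring nitrogen. Two bonds form, H9-C1 and H4-O6, and two bonds break, B9-H9 and H4-N4. C1-O6 drops to a single bond in the drawn product. C1 ends up with four different groups and is drawn as one enantiomer, and the formal charges on B9 and N4 are gone.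

The forecaster judged C1 to be unusually electrophilic. It reasoned that the difluoromethyl group would withdraw electron density inductively through the adjacent carbon. It reasoned that the pyridine ring would act as an electron-poor aromatic and, mistakenly, that the ring would stabilize negative charge building at O6 by conjugation; the ring's effect on that charge is inductive, since C1 between them is becoming saturated. On the forecaster's reasoning, both effects should lower the energy of a transition structure with alkoxide character. The forecaster concluded that hydride attack on C1 should be easier than for a plain aryl alkyl ketone. The forecaster inferred a reduced barrier for this reaction class. It argued that the transition state should be early. The forecaster expected B9-H9 to be only moderately stretched there, and it expected H9-C1 to be still long. It guessed one figure for the barrier and one for each of those two lengths.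

The first question is the height of the climb. Throughout, barriers are counted from the complex of the two partners; unless something else is named they are given in electronic energy, in the gas phase, at ωB97M-V/def2-TZVP//B3LYP-D3(BJ)/def2-SVP. The barrier in electronic energy above the complex of the two partners in the gas phase, always with the saddle point and the minima on both sides as optimised at B3LYP-D3(BJ)/def2-SVP, comes to 8.5 kcal/mol at B3LYP-D3(BJ)/def2-SVP, 11.6 kcal/mol at B3LYP-D3(BJ)/6-31G(d), 10.7 kcal/mol at ωB97X-D/6-311+G(d,p), 11.4 kcal/mol at ωB97X-D/def2-TZVP and 11.7 kcal/mol at ωB97M-V/def2-TZVP. The blind forecast of 14.0 kcal/mol for the barrier in electronic energy above the complex of the two partners at ωB97M-V/def2-TZVP//B3LYP-D3(BJ)/def2-SVP in the gas phase was 2.3 kcal/mol too high.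

Both partners change shape on the way to the saddle point, and that cost comes next. The electronic distortion energy of partner A at B3LYP-D3(BJ)/def2-SVP in the gas phase, 18.4 kcal/mol, is larger than that of partner B, 15.5 kcal/mol. Against this cost stands an electronic interaction energy of -37.6 kcal/mol between the two distorted partners at the transition state at B3LYP-D3(BJ)/def2-SVP in the gas phase. The step as a whole comes to a reaction energy of -22.3 kcal/mol in electronic energy between the minima at the two ends of the path at ωB97M-V/def2-TZVP//B3LYP-D3(BJ)/def2-SVP in the gas phase.

The geometry of the transfer of H9 is the next matter. The new bond on C1 ends at H9-C1 at 1.11 Å at the product end of the path. The optimised saddle point has H9-C1 at 1.40 Å at the transition state. The forecast of 1.52 Å for H9-C1 was 0.12 Å too long.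

On the boron side, the path starts from B9-H9 at 1.23 Å at the reactant end of the path. At the saddle point the calculation has B9-H9 at 1.37 Å at the transition state. The forecast of 1.35 Å for B9-H9 was 0.02 Å too short, which counts as a hit.

H4 passes from N4 to O6 in the same step. Its path starts from H4-N4 at 1.03 Å at the reactant end of the path. The saddle point holds it with H4-N4 at 1.13 Å at the transition state and H4-O6 at 1.39 Å. The path ends with H4-O6 at 0.97 Å at the product end of the path.

Lengths give one view of the saddle point, and the bonding gives another. For the bonding, bond orders are Wiberg bond orders in the IAO basis and charges are IAO charges, at B3LYP-D3(BJ)/def2-SVP. Around H9 the saddle point has a bond order of 0.51 for B9-H9 at the transition state and a bond order of 0.40 for H9-C1. Around H4 it has a bond order of 0.62 for H4-N4 and a bond order of 0.27 for H4-O6. The two heavy-atom bonds stand at a bond order of 1.37 for C1-O6 and a bond order of 0.91 for B9-N4.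

Two atoms can be followed from the reactant end onward. Boron carries a charge of -0.35 e on B9 at the reactant end of the path and then a charge of -0.16 e on B9 at the transition state. Oxygen carries a charge of -0.38 e on O6 at the reactant end of the path and then a charge of -0.54 e on O6 at the transition state.

How far each bond has come is the last question. Along the path the bonds change in one stage. H9-C1 has made 43% of its change in bond order at the transition state, and B9-H9 has made 48% of its change in bond order. H4-O6 has made 29% of its change in bond order, and H4-N4 has made 28% of its change in bond order. On average the four forming and breaking bonds stand at 37% of their change in bond order. The blind forecast that the transition state would be early holds: the saddle point is early.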